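`C[C:9]1(CO)[NH:6][NH:7]1`

Let me take this slowly. The ring in which the bonds change has three atoms: C9, N6 and N7. In the starting molecule `C[C:9]1(CO)[NH:6][NH:7]1` these atoms make a three-membered ring as drawn. C9 also carries a methyl group and a hydroxymethyl group. Each nitrogen carries one hydrogen.

Now the product, `[H]/[N:7]=[NH+:6]\[C-:9](C)CO`. I compare atom by atom. C9 is still bonded to N6. N6 is still bonded to N7. The link from C9 to N7 is gone. So C9-N7 breaks, and the ring opens. The drawing puts a negative formal charge on C9 and a positive one on N6. N6-N7 rises to a double bond. N7 keeps its hydrogen, N6 keeps its own. Nothing migrates. One bond breaks and no bond forms. I commit to that: this is a ring opening in a single step.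

At the saddle point the reacting atoms form a ring of three atoms, the same C9, N6 and N7.

What do I want to know next? How high is the climb to that saddle point? Where does the open form lie against the closed one? And how much do these numbers move when the level changes? For that I need a convention: the level is B3LYP-D3(BJ)/def2-SVP in the gas phase and the energies are given in electronic energy, unless something else is named; a barrier is counted from the minimum at the reactant end of the path.

I start with the geometry's own level. The calculation finds a barrier of 36.2 kcal/mol in electronic energy above the minimum at the reactant end of the path at B3LYP-D3(BJ)/def2-SVP in the gas phase. The open form comes with a 1.8 kcal/mol reaction energy in electronic energy between the minima at the two ends of the path at B3LYP-D3(BJ)/def2-SVP in the gas phase.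

Next I keep the basis set and leave out the dispersion term. A single point yields a barrier of 36.6 kcal/mol in electronic energy above the minimum at the reactant end of the path at B3LYP/def2-SVP//B3LYP-D3(BJ)/def2-SVP in the gas phase. As for the shift, in electronic energy in the gas phase, the change from B3LYP-D3(BJ)/def2-SVP to B3LYP/def2-SVP//B3LYP-D3(BJ)/def2-SVP moves the barrier, counted from the minimum at the reactant end of the path, by 0.3 kcal/mol, which counts as about the same. For the two ends I read a 1.9 kcal/mol reaction energy in electronic energy between the minima at the two ends of the path at B3LYP/def2-SVP//B3LYP-D3(BJ)/def2-SVP in the gas phase.

Then the third level in the set. Here I get a barrier of 44.3 kcal/mol in electronic energy above the minimum at the reactant end of the path at M06-2X/def2-TZVP//B3LYP-D3(BJ)/def2-SVP in the gas phase. The ends of the path are separated by a 9.8 kcal/mol reaction energy in electronic energy between the minima at the two ends of the path at M06-2X/def2-TZVP//B3LYP-D3(BJ)/def2-SVP in the gas phase. Against the starting value, in electronic energy in the gas phase, the change from B3LYP-D3(BJ)/def2-SVP to M06-2X/def2-TZVP//B3LYP-D3(BJ)/def2-SVP raises the barrier, counted from the minimum at the reactant end of the path, by 8.1 kcal/mol.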